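`COC(=O)[C:5]1=[C:6](OC(C)(C)C)[O:7][C:2](=[O:10])[C:3]1=[O:4]`

I read the drawing before anything else. C5 carries the methyl ester group. C6 carries the tert-butoxy group and is double-bonded to C5. O7 links C6 to C2. C2 bears O10 as a carbonyl oxygen. C3 bears O4 the same way and closes the ring back to C5. The ring has five atoms. I write the step out in full: `COC(=O)[C:5]1=[C:6](OC(C)(C)C)[O:7][C:2](=[O:10])[C:3]1=[O:4]>>COC(=O)[C:5]([C:6](OC(C)(C)C)=[O:7])=[C:3]=[O:4].[C-:2]#[O+:10]`. The step drawn here, read from left to right, is a loss of carbon monoxide from a furan-2,3-dione to an alpha-oxoketene.

Now the bonds. Two bonds break, O7-C2 and C2-C3. That frees C2, and it departs with O10 as carbon monoxide, with C2-O10 rising to a triple bond. O7-C6 rises to a double bond, so C6 ends as a second ester carbon holding the tert-butoxy group. C5-C6 drops to a single bond. C3-C5 rises to a double bond. C3 and O4 now cap a ketene on C5, which keeps the methyl ester group.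

How hard should this be? The forecaster reasoned that the tert-butoxy group should ease the loss of O7 from C2. It reasoned that the ester group on C5 should conjugate with the new ketene. It judged that the doubly acylated ketene and carbon monoxide would be stable products, so it expected them to ease the climb. And the balance of the step? The forecaster reasoned that two sigma bonds would be traded for a triple bond and a cumulated double bond. It thought the ring would give back too little to pay for the broken bonds. It expected a near balance tilted uphill.

Time for an energy. Barriers are counted from the reactant at its lowest located minimum; unless something else is named they are given in electronic energy, in the gas phase, at ωB97M-V/def2-TZVP//B3LYP-D3(BJ)/def2-SVP. For this saddle point the calculation gives a barrier of 20.5 kcal/mol in electronic energy above the reactant at its lowest located minimum at ωB97M-V/def2-TZVP//B3LYP-D3(BJ)/def2-SVP in the gas phase. The blind forecast of 30.0 kcal/mol for the barrier in electronic energy above the reactant at its lowest located minimum at ωB97M-V/def2-TZVP//B3LYP-D3(BJ)/def2-SVP in the gas phase came out 9.5 kcal/mol too high.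

Where does the count start? I try the end of the path itself. From there I get a barrier of 20.5 kcal/mol in electronic energy above the minimum at the reactant end of the path at ωB97M-V/def2-TZVP//B3LYP-D3(BJ)/def2-SVP in the gas phase.

Now I keep the geometries and swap the method. The barrier in electronic energy above the reactant at its lowest located minimum in the gas phase, always with the saddle point and the minima on both sides as optimised at B3LYP-D3(BJ)/def2-SVP, comes to 21.1 kcal/mol at B3LYP-D3(BJ)/def2-SVP, 25.4 kcal/mol at PBE0-D3(BJ)/def2-TZVP, 22.1 kcal/mol at ωB97X-D/6-311+G(d,p), 25.5 kcal/mol at ωB97X-D/def2-SVP and 20.5 kcal/mol at ωB97M-V/def2-TZVP. I compare each change with the geometry's own method, one at a time. In electronic energy in the gas phase, the change from B3LYP-D3(BJ)/def2-SVP to PBE0-D3(BJ)/def2-TZVP//B3LYP-D3(BJ)/def2-SVP raises the barrier, counted from the reactant at its lowest located minimum, by 4.3 kcal/mol. I go on to the next. In electronic energy in the gas phase, the change from B3LYP-D3(BJ)/def2-SVP to ωB97X-D/def2-SVP//B3LYP-D3(BJ)/def2-SVP raises the barrier, counted from the reactant at its lowest located minimum, by 4.4 kcal/mol. One more remains. In electronic energy in the gas phase, the change from B3LYP-D3(BJ)/def2-SVP to ωB97X-D/6-311+G(d,p)//B3LYP-D3(BJ)/def2-SVP moves the barrier, counted from the reactant at its lowest located minimum, by 1.0 kcal/mol, which counts as about the same.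

Where does the step lead? I start with a reaction energy of 7.5 kcal/mol in electronic energy between the minima at the two ends of the path at B3LYP-D3(BJ)/def2-SVP in the gas phase. Then comes a reaction energy of 1.2 kcal/mol in electronic energy between the minima at the two ends of the path at ωB97M-V/def2-TZVP//B3LYP-D3(BJ)/def2-SVP in the gas phase. I end on a reaction energy of 3.7 kcal/mol in electronic energy between the separate, relaxed molecules of the two sides at ωB97M-V/def2-TZVP//B3LYP-D3(BJ)/def2-SVP in the gas phase. The blind forecast of 3.0 kcal/mol for the reaction energy in electronic energy between the separate, relaxed molecules of the two sides at ωB97M-V/def2-TZVP//B3LYP-D3(BJ)/def2-SVP in the gas phase came out 0.7 kcal/mol too low, which counts as a hit.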